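At the reactant end of the path stands the open-chain cation `[OH+]=C([CH:3]=[CH2:1])/[CH:2]=[CH:4]/[c:5]1ccc(Cl)cc1`. Its backbone is a chain of five carbons. C1 is a methylene end, joined by a double bond to C3. C3 is attached to the carbon that carries the oxygen. On the other side of that carbon sits C2, joined by a double bond to C4, and C4 bears the chlorophenyl ring through C5. The oxygen carries a hydrogen and the formal positive charge, and it is drawn with a double bond to its carbon. C1 and C4, the two ends of the chain, share no bond.

At the product end stands `OC1=[CH:2][C@H:4]([c:5]2ccc(Cl)cc2)[CH2:1][CH+:3]1`. Its drawing shows a five-membered ring made of the carbons of the former chain. The bond that closes this ring is C1-C4, the one new bond of the step. C1-C3 drops to a single bond, and so does C2-C4. The carbon with the oxygen now has its double bond to C2 and a single bond to the hydroxyl oxygen, and the formal positive charge is drawn on C3. C4 is drawn as a stereocentre and keeps the chlorophenyl ring.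

What the two drawings leave open is the course between them. This discussion concerns one step of one cation, on one computed path. Where along the stretch in which the bonds change does the transition state lie? How high does it stand? In how many stages does the path run?

Energies are given in electronic energy at B3LYP-D3(BJ)/def2-SVP in the gas phase, unless something else is named, and a barrier is counted from the minimum at the reactant end of the path. Throughout, by bond order is meant the Wiberg bond order in the IAO basis.

Near the start of the stretch, the atoms to look at are the two chain ends, C1 and C4. At 1% of the stretch of the path in which the bonds change the electronic energy at B3LYP-D3(BJ)/def2-SVP in the gas phase is 10.2 kcal/mol above the minimum at the reactant end of the path, with C1-C4 at 2.64 Å (bond order 0.07).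

The next place to look is the saddle point, and there again at the pair C1 and C4. At 58% of that stretch the energy is 24.8 kcal/mol, with C1-C4 at 1.96 Å (bond order 0.52). The step carries a 24.8 kcal/mol barrier in electronic energy above the minimum at the reactant end of the path at B3LYP-D3(BJ)/def2-SVP in the gas phase. Beside this figure stands a 21.4 kcal/mol barrier in electronic energy above the minimum at the reactant end of the path at ωB97M-V/def2-TZVP//B3LYP-D3(BJ)/def2-SVP in the gas phase. As to the place of the saddle point, the transition state comes at 58% of the stretch of the path in which the bonds change, and judged by how far the bond changes have come, the transition state is central. For the new bond on its own, C1-C4 reaches half of its change at 57% of the stretch of the path in which the bonds change.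

Beyond the saddle point, what remains to look at is the closing ring, close to the product end of the stretch. At 98% of the stretch of the path in which the bonds change the electronic energy at B3LYP-D3(BJ)/def2-SVP in the gas phase is 16.9 kcal/mol above the minimum at the reactant end of the path, with C1-C4 at 1.57 Å (bond order 0.93). Over the whole course from one end to the other, the path runs in one stage.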